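`C[B@@H-:1](c1ccccc1)[N+:2](C)=[CH2:4]`

H1-C4 has to be made and B1-H1 has to be broken in the step `C[B@@H-:1](c1ccccc1)[N+:2](C)=[CH2:4]>>C[B:1](c1ccccc1)[N:2](C)[CH3:4]`. The step drawn here, read from left to right, is a hydride shift from boron to carbon in the Lewis adduct of a borane and an imine. The step starts from the Lewis adduct of the borane and the imine, and the B-N bond stays; the saddle point and the path are computed here for that adduct alone, in the gas phase. The left side is one molecule with a formal negative charge on B1 and a formal positive charge on N2. B1 has four bonds there, to H1, to N2, to a methyl group and to a phenyl group. N2 is joined to C4 by a double bond and carries one methyl group. C4 is a methylene end bearing two hydrogens. The right side is also one molecule, a neutral aminoborane with no formal charge on any atom. The former H1 now stands on C4, and the methylene end has become a methyl group, so N2 carries two methyl groups. C4-N2 drops to a single bond. The electron pair of B1-H1 becomes the electron pair of H1-C4, which leaves B1 without its formal negative charge. The second electron pair of the double bond between N2 and C4 ends as a lone pair on N2, which has three single bonds on the right side and no formal positive charge. A single level serves throughout, B3LYP-D3(BJ)/def2-SVP in the gas phase, for geometries and harmonic frequencies too; the class is one in which one molecule becomes another; the two reaction energies told here are taken between the reactant and the product, each at its lowest located minimum, as the product side's energy less the reactant side's. This step has an electronic reaction energy of -32.6 kcal/mol; with zero-point energy it stands at -31.3 kcal/mol: a correction of +1.3 kcal/mol. Zero-point energy is what vibrations hold even at absolute zero; the number of molecules stays the same, so no free motion is traded for vibration: the correction comes from vibrations that have grown stiffer or softer. For the 14,077 computed steps of whatever class in which one molecule becomes another, the largest with 26 non-hydrogen atoms, the corrections centre on a median of 0.0 kcal/mol, with four in five between -0.9 kcal/mol and +1.8 kcal/mol; a step of an unknown class can go by its electronic reaction energy alone, give or take 1.8 kcal/mol. In this class by itself 90 steps are counted: a median correction of +1.8 kcal/mol, with four in five from +1.1 kcal/mol to +2.8 kcal/mol; the step told here stands inside that range. Knowing the class sharpens the estimate: add 1.8 kcal/mol to the electronic reaction energy of a further step to reach the one with zero-point energy, margin 1.0 kcal/mol, that range's farthest reach from its median; the two margins come from how far the corrections scatter; the error of the level itself is in neither. Here the rule by the count of molecules leaves -32.6 kcal/mol as it stands, and the calculation gives -31.3 kcal/mol: a gap of 1.3 kcal/mol, inside that rule's margin of 1.8 kcal/mol. With the class's median instead, -32.6 kcal/mol plus 1.8 kcal/mol makes -30.8 kcal/mol, 0.5 kcal/mol away from the computed -31.3 kcal/mol, inside the class's margin of 1.0 kcal/mol; here the class's rule comes nearer.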